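Whoever forecasts this step blind has the drawn structures, the list of changing bonds, the level and the medium, and holds no number from any calculation. The step as drawn is `C[C:4](=O)[C:5](C)(C)[C:1](C)(C)[NH2:2]>>C[C:5](C)=[C:1](C)C.C[C:4](=O)[NH2:2]`. In the reactant, the amino nitrogen N2 sits on C1, C1 is bonded to C5, and C5 is bonded to the carbonyl carbon C4. C1 and C5 each carry two methyl groups, and C4 carries one methyl group and the carbonyl oxygen. C4-N2 forms, C5-C4 and C1-N2 break, and C5-C1 rises to a double bond. One product is therefore a tetrasubstituted alkene, and the other is a primary amide. The reacting atoms N2, C1, C5 and C4 form a ring of four atoms at the transition state.

The forecaster pictured one concerted shift of electrons within this ring. It pictured the nitrogen lone pair pushing into the carbonyl carbon. The forecaster reasoned that the nitrogen had to reach C4 across a chain of only two carbons. It judged that so tight a ring would cost energy and that the carbonyl group would have to bend. It expected the methyl groups to bring the barrier down from that of an unsubstituted case, since they would support the positive character developing at C1 as nitrogen left. It expected both breaking bonds to be stretched beyond their normal lengths at the transition state, with C5-C4 stretched slightly more than C1-N2 since its fragments would be pushing apart. The saddle point was expected to sit roughly midway along the path.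

For the energies that come next, the level is M06-2X/def2-TZVP//B3LYP-D3(BJ)/def2-SVP in the gas phase and the energies are given in electronic energy, unless something else is named; a barrier is counted from the minimum at the reactant end of the path. The overall balance of the step is a reaction energy in electronic energy between the minima at the two ends of the path at M06-2X/def2-TZVP//B3LYP-D3(BJ)/def2-SVP in the gas phase that comes to -0.4 kcal/mol. The climb to the saddle point comes out as a 61.2 kcal/mol barrier in electronic energy above the minimum at the reactant end of the path at M06-2X/def2-TZVP//B3LYP-D3(BJ)/def2-SVP in the gas phase. The blind forecast of 42.0 kcal/mol for the barrier in electronic energy above the minimum at the reactant end of the path at M06-2X/def2-TZVP//B3LYP-D3(BJ)/def2-SVP in the gas phase lies 19.2 kcal/mol under the calculated value.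

The saddle point carries a single imaginary frequency of 637i cm-1. Of the stretching of the three forming and breaking bonds in the imaginary mode, C5-C4 makes up 51%, and of the stretching of the three forming and breaking bonds in the imaginary mode, C1-N2 makes up 44%. Now the bond to the carbonyl carbon: the optimised structures have C5-C4 measuring 1.55 Å at the reactant end of the path and C5-C4 measuring 1.95 Å at the transition state. For this distance, the forecast of 2.10 Å for C5-C4 is 0.15 Å longer than the calculated value and counts as a hit. On the nitrogen side, the same two points of the path have C1-N2 measuring 1.48 Å at the reactant end of the path and C1-N2 measuring 2.02 Å at the transition state. The forecast of 2.00 Å for C1-N2 is 0.02 Å shorter than the calculated value and counts as a hit. The guess that C5-C4 would be stretched slightly more than C1-N2 does not hold, however: C1-N2 is the more stretched at the transition state. The forming side shows C4-N2 measuring 1.56 Å, then C4-N2 measuring 1.37 Å at the product end of the path.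

How far has each bond come? Here bond orders are Wiberg bond orders in the IAO basis and charges are IAO charges, at B3LYP-D3(BJ)/def2-SVP. The saddle point has a C4-N2 bond order of 0.81 at the transition state, a C5-C4 bond order of 0.49 and a C1-N2 bond order of 0.38. Between the two central carbons stands a C5-C1 bond order of 1.18. C4-N2 has made 67% of its change in bond order; C5-C4 has made 48% of its change in bond order; C1-N2 has made 62% of its change in bond order. On average the three forming and breaking bonds stand at 59% of their change in bond order, with a synchronicity of 0.91 at the transition state. As for the course of the reaction, the path has a single stage, and along the path C5-C4 lags behind C4-N2. On the place of the saddle point along the path, the blind forecast that the transition state would be central holds: the saddle point is central.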